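`C[C:8]#[N+:2][O-:4].COB(OC)[C:9]#[CH:7]>>COB(OC)[c:9]1[o:4][n:2][c:8](C)[cH:7]1`

`C=C[C:8]#[N+:2][O-:4].COB(OC)[C:9]#[CH:7]>>C=C[c:8]1[n:2][o:4][c:9](B(OC)OC)[cH:7]1`

Each of the two reactions drawn here, read from left to right, is a 1,3-dipolar cycloaddition of a nitrile oxide to an alkyne.

The single change between the two structures lies on C8 of the nitrile oxide: the methyl member carries a methyl group there, the vinyl member a vinyl group. All else in the two drawings is common to both members. Each nitrile oxide is a chain of three atoms, C8, N2 and O4, with a triple bond between C8 and N2, a formal positive charge on N2 and a formal negative charge on O4. The partner in both members is one terminal alkyne: C7 bears a hydrogen, and C9 bears a boron atom that carries two methoxy groups. Two bonds form, C8-C7 and O4-C9. No bond is drawn as breaking: C8-N2 drops to a double bond, and C7-C9 drops to a double bond as well. The varied group is attached directly to C8, a reacting atom that gains a bond, and its own atoms stand outside the bonds drawn as changing. The products are two isoxazoles, each a five-membered ring of O4, N2, C8, C7 and C9, with the dimethoxyboryl group on C9.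

The zero of both barriers is the separated molecules; one set of geometries, from B3LYP-D3(BJ)/def2-SVP, serves both kinds of energy, and the harmonic frequencies come from there too; at 1.0 kcal/mol or less a gap counts as too close to call; all barriers here come from one level, B3LYP-D3(BJ)/def2-SVP, in the gas phase; for the free energies every molecule counts as an ideal gas at 1 atm and 298.15 K; two freely moving molecules have become one body at the saddle point, which trades translation and rotation for vibration, and the free energy counts this trade where the electronic energy does not.

For the methyl member the barrier in electronic energy is 6.5 kcal/mol, for the vinyl member it is 6.9 kcal/mol: 0.4 kcal/mol apart, and so too close to call.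

In free energy the barrier is 18.6 kcal/mol for the methyl member and 19.7 kcal/mol for the vinyl member; the methyl member's is the lower by 1.1 kcal/mol.

Between electronic energy and free energy the two barriers move by +12.1 kcal/mol (the methyl member) and +12.8 kcal/mol (the vinyl member); the gap between the two, counted as the vinyl member's barrier less the methyl member's, changes from +0.4 kcal/mol to +1.1 kcal/mol, by 0.7 kcal/mol.

Over 244 counted pairs, made of 171 reactions of this class, by size, the median move is 12.2 kcal/mol for a barrier and 0.6 kcal/mol for a gap, and eight gaps of ten move by 1.3 kcal/mol or less; the order that is called in electronic energy, in 130 pairs, stands in free energy in 106, is turned round in 1 and is too close to call in 23; the class's count takes in this pair too.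

With a further pair of the class in view, the gap in electronic energy stands for the gap in free energy, give or take 1.3 kcal/mol in eight cases of ten; a single barrier is another matter: its median move, 12.2 kcal/mol, is at least twice the gap's, 0.6 kcal/mol; the 1.3 kcal/mol comes from the spread of the gaps' moves and says nothing of the error of the harmonic treatment.

For this pair the gap's move is 0.7 kcal/mol: within the 1.3 kcal/mol that covers eight cases of ten; and an order that cannot be called in electronic energy is called in free energy: the lower barrier is the methyl member's.

How often such an estimate holds was counted on some computed cases of the class; for further cases it may hold less often.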